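What has to happen to the atoms of this molecule when it splits in two, and how high is the barrier?

The bonds to make and break are named by the labels in `[H]/N=[C:1](/[NH:7][C:2](=C)C)[NH:8]N>>C=[C:2](C)[NH:8]N.N=[C:1]=[NH:7]`: N8-C2 forms, while N7-C2 and N8-C1 break. This step is classed by the bonds that change in it: a carbon-nitrogen bond forms, two carbon-nitrogen bonds break and a carbon-nitrogen single bond becomes a double bond; the other members are steps that start from one molecule, taken from a public data set and computed anew, that share this pattern. The sorting looks at the changing bonds and at which of them share an atom, at nothing beyond in the molecule; the members hold up to 10 non-hydrogen atoms.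

Start with the reactant, `[H]/N=[C:1](\[NH:8]N)[NH:7][C:2](=C)C`. C1 carries three nitrogens: an imino nitrogen joined by a double bond, and N7 and N8, each joined by a single bond. N7 bears one hydrogen and links C1 to C2. C2 heads an isopropenyl group, bearing a methyl group and a double bond to a methylene end. N8 bears one hydrogen and an amino group. In the reactant, C2 and N8 are connected only through N7 and C1. At the saddle point the reacting atoms C1, N7, C2 and N8 form a ring of four atoms.

Two molecules come out. In `C=[C:2](C)[NH:8]N` the new N8-C2 bond places the isopropenyl group on the nitrogen that carries the amino group. In `N=[C:1]=[NH:7]` N7-C1 rises to a double bond, and C1 now bears two double bonds, one to each of its two remaining nitrogens.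

The geometries come from B3LYP-D3(BJ)/def2-SVP; the barriers, electronic energies in the gas phase, count from the minimum at the reactant end of the path. At B3LYP/def2-SVP this step's barrier is 72.2 kcal/mol, at B3LYP-D3(BJ)/def2-SVP 70.9 kcal/mol: a move by -1.3 kcal/mol. Over 162 steps of the class, computed alike, that change has a median of -0.7 kcal/mol; its middle eight tenths run from -1.6 kcal/mol to +0.2 kcal/mol: this step lies inside that span. A median move of -0.7 kcal/mol is less than the scatter around it: the allowance counts for more than the median; the barrier at B3LYP-D3(BJ)/def2-SVP of a next step computed alike is estimated by its barrier at B3LYP/def2-SVP with the class's median added, give or take 0.9 kcal/mol: eight of ten or more of the counted steps lay inside. Taken as it is, this step's barrier at B3LYP/def2-SVP misses the one at B3LYP-D3(BJ)/def2-SVP by 1.3 kcal/mol; with the median added it reads 71.5 kcal/mol and misses by 0.6 kcal/mol: within the allowance. This step belongs to the 162 steps counted.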